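Let us put on the board what the forecaster could see and what not. It saw the two drawn molecules, the product, the list of bonds that change, and the kind of approach that was asked for. It saw none of the calculated values. The whole change is `F/[CH:5]=[CH:2]/[CH:8]=[CH2:1].O=C[CH:4]=[CH2:9]>>O=C[C@@H:4]1[C@@H:5](F)[CH:2]=[CH:8][CH2:1][CH2:9]1`. To fix the names, partner A is `[CH2:1]=[CH:8]/[CH:2]=[CH:5]/F`, which bears C1, C2, C5 and C8, and partner B is `[CH2:9]=[CH:4]C=O`, which bears C4 and C9. Reading the drawing, C5 bears the fluorine and C1 is the methylene end of the same chain. On the other molecule C4 bears the aldehyde group and C9 is its methylene end. C1-C9 forms and C5-C4 forms, so a six-membered carbon ring closes. Within it C8-C2 rises to a double bond, while C1-C8, C2-C5 and C4-C9 drop from double to single bonds. The path we are asked about is the exo one, with the aldehyde carbonyl group s-cis to the C4-C9 double bond, and the reacting atoms form a ring of six at the saddle point.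

Now the reasoning from the structures alone. The forecaster reasoned that the aldehyde group would pull electrons and bring the barrier down. It thought that the fluorine would leave its chain moderately nucleophilic. For an exo approach the forecaster expected a barrier slightly above that of an endo one. The forecaster judged C9 to be the most electrophilic site, so it expected the contact with C1 to be the tighter of the two at the saddle point. The contact between C5 and C4 was expected to remain the wider one, because the forecaster thought C4 the weaker electrophile of the pair. With both contacts still beyond their final lengths, the forecaster concluded that the transition state would come early.

We turn to the calculation and begin with geometry. At the methylene ends the optimised saddle point has a C1-C9 distance of 2.05 Å at the transition state. The forecast of 2.12 Å for C1-C9 came out 0.07 Å too long, which counts as a hit. At the substituted ends we find a C5-C4 distance of 2.58 Å. For this second contact, the forecast of 2.50 Å for C5-C4 came out 0.08 Å too short, which counts as a hit. Both contacts end alike, with a C1-C9 distance of 1.53 Å at the product end of the path and a C5-C4 distance of 1.53 Å.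

How far along are the bonds themselves? A word on definitions before we answer: charges are IAO charges and bond orders are Wiberg bond orders in the IAO basis. Counted that way, C1-C9 has covered 46% of the way to its product bond order at the transition state, and C5-C4 has covered 21% of the way to its product bond order. Over the pair, the two forming bonds have made 33% of their change in bond order on average. On the position along the path, the blind forecast that the transition state would be early holds: the transition state is early. Electrons move between the molecules as well: partner A has given up 0.14 e of charge at the transition state. The frontier orbitals can be set beside that, where the gap from the HOMO of partner A to the LUMO of partner B at B3LYP-D3(BJ)/def2-SVP, 4.4 eV, is smaller than the gap from the HOMO of partner B to the LUMO of partner A at B3LYP-D3(BJ)/def2-SVP, 6.2 eV.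

What remains is the height of the saddle point. Our convention for energies: the level is B3LYP-D3(BJ)/def2-SVP in the gas phase and the energies are given in electronic energy, unless something else is named; a barrier is counted from the separated molecules. We can split the climb into what it costs to bend each molecule into its shape at the saddle point and what the bent molecules get back from each other. On the cost side, the electronic distortion energy of partner A at B3LYP-D3(BJ)/def2-SVP in the gas phase, 16.4 kcal/mol, is larger than that of partner B, 10.4 kcal/mol. On the return side the calculation gives an electronic interaction energy of -17.2 kcal/mol between the two distorted partners at the transition state at B3LYP-D3(BJ)/def2-SVP in the gas phase. The far end of the path lies at a reaction energy of -44.6 kcal/mol in electronic energy between the separate, relaxed molecules of the two sides at B3LYP-D3(BJ)/def2-SVP in the gas phase. Other functionals on the same geometries spread the value out: we get a barrier in electronic energy above the separated molecules at PBE0-D3(BJ)/def2-SVP//B3LYP-D3(BJ)/def2-SVP in the gas phase that comes to 7.7 kcal/mol. Then comes a barrier in electronic energy above the separated molecules at M06-2X/6-311+G(d,p)//B3LYP-D3(BJ)/def2-SVP in the gas phase that comes to 14.3 kcal/mol. We also have a barrier in electronic energy above the separated molecules at ωB97M-V/def2-TZVP//B3LYP-D3(BJ)/def2-SVP in the gas phase that comes to 17.1 kcal/mol. Back at the level of the geometry itself, the saddle point stands at a barrier in electronic energy above the separated molecules at B3LYP-D3(BJ)/def2-SVP in the gas phase that comes to 9.6 kcal/mol. The blind forecast of 15.5 kcal/mol for the barrier in electronic energy above the separated molecules at B3LYP-D3(BJ)/def2-SVP in the gas phase came out 5.9 kcal/mol too high.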